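Which bonds have to be made and broken in `C[CH2:9][CH2:3][NH:1][CH:5](N)NN>>NN[C:5](=[NH2+])[NH:1][CH2-:3].C[CH3:9]`? C9-H5 forms, while C3-C9 and C5-H5 break. By its class are meant the steps of two public data sets, computed anew, that share its pattern of bonds formed, broken and changed in order between the same elements.

Look at the reactant, `C[CH2:9][CH2:3][NH:1][CH:5](N)NN`. It is one neutral, open-chain molecule. A methyl group sits on C9, C9 is bonded to C3, and C3 is bonded to N1, so a propyl chain stands on N1, with C3 as the chain carbon that touches nitrogen. N1 carries one hydrogen and links that chain to C5. What does C5 bear? Four substituents: N1, H5, an amino group and a hydrazinyl group. C3 and C9 each carry two hydrogens beside their bonds in the chain.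

Where do the two breaking bonds lie? C3-C9 is a carbon-carbon bond of the propyl chain, and C5-H5 lies on the other side of N1. At the saddle point the reacting atoms form a ring of five atoms: C9, C3, N1, C5 and H5.

What comes out? The step splits one molecule into two. One is ethane, `C[CH3:9]`: C9, still with its methyl group, now bears H5. The other is `[CH2-:3][NH:1][C:5](=[NH2+])NN`, and what is new in it sits at its two ends. C5 now has a carbon-nitrogen double bond to the former amino nitrogen, which carries a formal positive charge, and C3 is a methylene end with a formal negative charge. The hydrazinyl group stays on C5. As drawn, C3-N1 and C5-N1 are single bonds on both sides of the arrow.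

Geometries from B3LYP-D3(BJ)/def2-SVP; on them electronic energies in the gas phase, barriers from the minimum at the reactant end of the path. This step's barrier reads 88.6 kcal/mol at M06-2X/def2-TZVP and 89.2 kcal/mol at ωB97M-V/def2-TZVP, a move by +0.6 kcal/mol. Of its class 79 steps are computed alike: for them that move has a median of +0.4 kcal/mol, and eight of ten lie between -0.1 kcal/mol and +0.8 kcal/mol: this step lies inside that span. Between M06-2X/def2-TZVP and ωB97M-V/def2-TZVP the class's median move is small, +0.4 kcal/mol: on a next step of this class computed alike it is the allowance that counts: 0.5 kcal/mol around the barrier at M06-2X/def2-TZVP with the median added, as in eight of ten or more of these steps. On this step itself 88.6 kcal/mol with the median added gives 89.0 kcal/mol, 0.2 kcal/mol from the 89.2 kcal/mol at ωB97M-V/def2-TZVP: within that allowance; taken as it is, the barrier at M06-2X/def2-TZVP misses that at ωB97M-V/def2-TZVP by 0.6 kcal/mol; this step is one of the 79 steps counted.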